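`C/[N:2]=[N+:5](\C)[N-:1]C(=O)C(F)(F)F.C[C:6]#[C:3]C(F)(F)F`

The bonds change in a ring of five atoms, N1, N5, N2, C3 and C6, assembled in `C/[N:2]=[N+:5](\C)[N-:1]C(=O)C(F)(F)F.C[C:6]#[C:3]C(F)(F)F>>C[N:2]1[N:5](C)[N:1](C(=O)C(F)(F)F)[C:6](C)=[C:3]1C(F)(F)F`.

As drawn, from left to right, this step is a 1,3-dipolar cycloaddition of an azimine to an alkyne.

Two molecules stand on the left. The azimine is an open chain of three nitrogen atoms. N2 carries a methyl group and is double-bonded to N5; N5 carries another methyl group and the formal positive charge; N1, singly bonded to N5, carries the formal negative charge and a trifluoroacetyl group. The alkyne has its triple bond between C6, which bears a methyl group, and C3, which bears a trifluoromethyl group. One molecule stands on the right, a five-membered ring of three nitrogen atoms and two carbon atoms. Two bonds are new, and each joins an end of the nitrogen chain to a carbon of the alkyne: N2-C3 forms between the methyl-bearing nitrogen and the carbon with the trifluoromethyl group, and N1-C6 forms between the acylated nitrogen and the carbon with the methyl group. As drawn, no pair of atoms loses its connection; what is gone is multiple bonding. N2-N5 drops to a single bond, and the triple bond C3-C6 becomes a double bond within the ring. The formal charges on N5 and N1 are absent from the product.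

Both reaction energies are differences between the separate, relaxed molecules of the two sides, product side less reactant side; the class is one in which two molecules become one; geometries, harmonic frequencies and energies are all computed at B3LYP-D3(BJ)/def2-SVP in the gas phase; each species counts as an ideal gas at 1 atm, 298.15 K. This step's reaction energy is -61.7 kcal/mol in electronic energy and -42.8 kcal/mol in free energy: a correction of +18.9 kcal/mol. By itself the entropy term is +16.0 kcal/mol: of two molecules' translation and rotation only one molecule's is left in the product; the rest of the correction, +2.9 kcal/mol, is zero-point energy and thermal enthalpy. Over all 22,021 computed steps in which two molecules become one, whatever their class, none larger than 28 non-hydrogen atoms, around a median of +18.1 kcal/mol, four in five of the corrections lie from +16.1 kcal/mol to +19.7 kcal/mol; a step of an unknown class can go by this: add 18.1 kcal/mol to its electronic reaction energy, give or take 2.0 kcal/mol. That margin comes from the classes counted, most of them cycloadditions, and does not hold for every class: many steps that join two molecules add only about 15 kcal/mol. Narrowed to this class (413 counted steps) the median correction is +17.3 kcal/mol and four in five fall between +15.5 kcal/mol and +18.9 kcal/mol; this step lies at the upper end of that range. The finer rule puts the reaction energy in free energy of a further step of the class at its electronic reaction energy plus 17.3 kcal/mol, margin 1.8 kcal/mol (how far that range reaches from its median); such a margin covers the correction alone and says nothing of how accurate either reaction energy is. For this step the coarser estimate is -43.6 kcal/mol, the computed value -42.8 kcal/mol: 0.8 kcal/mol away, inside the coarser rule's margin of 2.0 kcal/mol. By the class's median, -61.7 kcal/mol plus 17.3 kcal/mol, the estimate for this step is -44.4 kcal/mol: a gap of 1.6 kcal/mol to the computed -42.8 kcal/mol, inside the class's margin of 1.8 kcal/mol; on this step the rule by the count of molecules is the closer of the two. This step's electronic reaction energy is better taken from ωB97M-V/def2-TZVP, which on the same geometries gives -58.4 kcal/mol.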